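`C[CH:5]1N[C:1]1(C=O)[CH3:4].[O:3]=[CH2:9]`

In the aziridine, the ring carbon C1 bears a formyl group and the methyl carbon C4, and H4 is one of the three hydrogens on C4. The ring carbon C5 bears a methyl group and one hydrogen, and the third ring atom is a nitrogen with one hydrogen. The partner is formaldehyde, in which C9 bears two hydrogens and is doubly bonded to O3: `C[CH:5]1N[C:1]1(C=O)[CH3:4].[O:3]=[CH2:9]>>C[CH:5](N[C:1](C=O)=[CH2:4])[CH2:9][OH:3]`. What changes in this step is this: a carbon-carbon bond forms, a hydrogen-oxygen bond forms, a carbon-carbon bond breaks, a carbon-hydrogen bond breaks, a carbon-carbon single bond becomes a double bond and a carbon-oxygen double bond becomes a single bond; the class of this step holds steps that start from two molecules, taken from a public data set and computed anew, that share one pattern of such changes with it. Of a structure only the changing bonds, and which of them have an atom in common, decide on membership; 10 non-hydrogen atoms is the largest member's size. C5-C1 breaks, and the three-membered ring opens between its two carbons. C5-C9 forms in the same step, joining the formaldehyde carbon to the ring carbon that bears the methyl group. C4-H4 breaks and O3-H4 forms, which places H4 on the oxygen of the partner. C1-C4 rises to a double bond and C9-O3 drops to a single bond. At the saddle point the reacting atoms C1, C4, H4, O3, C9 and C5 form a ring of six atoms. The product is an open chain: its nitrogen links C5, which now bears a hydroxymethyl group made up of C9 and O3, to C1, whose new methylene end is C4. The geometries come from B3LYP-D3(BJ)/def2-SVP; the barriers, electronic energies in the gas phase, count from the separated molecules. Between B3LYP/def2-SVP and B3LYP-D3(BJ)/def2-SVP this step's barrier moves by -6.3 kcal/mol: from 52.6 kcal/mol to 46.3 kcal/mol. Of its class 48 steps are computed alike: for them that move has a median of -7.3 kcal/mol, and eight of ten lie between -8.4 kcal/mol and -6.2 kcal/mol: this step lies inside that span. The barrier at B3LYP-D3(BJ)/def2-SVP of a next step computed alike is estimated by its barrier at B3LYP/def2-SVP with the class's median added, give or take 1.1 kcal/mol: in the class itself that held for eight of ten or more of the steps. Left as it stands, this step's 52.6 kcal/mol at B3LYP/def2-SVP lies 6.3 kcal/mol from its barrier at B3LYP-D3(BJ)/def2-SVP; once the median is added the distance is 1.0 kcal/mol (the sum: 45.3 kcal/mol): within the allowance. This step is itself among the 48 steps counted.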